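Exam question: describe the path of `Fc1cccc([N:4]2[C:5](c3ccccc3)=[CH:3][C:7](=[O:9])[C:2]2=[O:8])c1>>Fc1cccc(/[N:4]=[C:5](\c2ccccc2)[CH:3]=[C:7]=[O:9])c1.[C-:2]#[O+:8]` from its reactant end onward, and give the height of its barrier and the place of its transition state.

The reactant `O=C1C=C(c2ccccc2)N(c2cccc(F)c2)C1=O` holds a five-membered ring. In labelled form it is `Fc1cccc([N:4]2[C:5](c3ccccc3)=[CH:3][C:7](=[O:9])[C:2]2=[O:8])c1`. Going round the ring from N4, one meets C5, which bears the phenyl group, then C3, which carries a hydrogen and is joined to C5 by a double bond, then C7 with its double bond to O9, then C2 with its double bond to O8, and so back to N4. N4 itself bears the fluorophenyl group. C2 has three neighbours: N4, C7 and O8.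

The step drawn here, read from left to right, is a loss of carbon monoxide from a pyrrole-2,3-dione to an imidoylketene.

The drawn product side keeps O8 on C2 and takes the pair away as `[C-:2]#[O+:8]`. For this, two bonds break, N4-C2 and C2-C7. What is left of the ring is the open chain `[O:9]=[C:7]=[CH:3]/[C:5](=[N:4]/c1cccc(F)c1)c1ccccc1`, running from N4 through C5 and C3 to C7 and O9. In that chain N4-C5 rises to a double bond, C3-C5 drops to a single bond and C7-C3 rises to a double bond; in the departing carbon monoxide C2-O8 rises to a triple bond. The phenyl group stays on C5, the fluorophenyl group stays on N4, and C3 keeps its hydrogen.

For the path itself, the level is B3LYP-D3(BJ)/def2-SVP in the gas phase and the energies are given in electronic energy, unless something else is named; a barrier is counted from the minimum at the reactant end of the path. Charges are IAO charges and bond orders are Wiberg bond orders in the IAO basis.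

The atoms to look at on the path are C2 and its neighbours N4 and C7. 2% into the stretch of the path in which the bonds change, the electronic energy at B3LYP-D3(BJ)/def2-SVP in the gas phase stands at 8.6 kcal/mol above the minimum at the reactant end of the path; N4-C2 is 1.47 Å long (bond order 1.01), C2-C7 is 1.68 Å long (0.80). The path has a single stage.

How high is the barrier? The step has a barrier in electronic energy above the minimum at the reactant end of the path at B3LYP-D3(BJ)/def2-SVP in the gas phase that comes to 40.7 kcal/mol. Beside it stands a barrier in electronic energy above the minimum at the reactant end of the path at ωB97M-V/def2-TZVP//B3LYP-D3(BJ)/def2-SVP in the gas phase that comes to 39.6 kcal/mol.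

Where does the transition state lie? The transition state lies at 56% of the stretch of the path in which the bonds change.

How far have the bond changes come there? Judged by how far the bond changes have come at the transition state, 73% on average (under 40% early, over 60% late), the transition state is late; the per cent of the stretch says where it lies on the way, which is another measure.

How long are N4-C2 and C2-C7 at that point, and what are their bond orders? 56% into the stretch of the path in which the bonds change, the electronic energy at B3LYP-D3(BJ)/def2-SVP in the gas phase stands at 40.7 kcal/mol above the minimum at the reactant end of the path; N4-C2 is 2.12 Å long (bond order 0.28), C2-C7 is 2.24 Å long (0.26).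

At 56% of that stretch the path is not yet at its end: the energy there lies 7.9 kcal/mol above the minimum at the product end of the path. The reaction has a reaction energy in electronic energy between the minima at the two ends of the path at B3LYP-D3(BJ)/def2-SVP in the gas phase that comes to 32.8 kcal/mol. On the same geometries the more reliable ωB97M-V/def2-TZVP gives this step a reaction energy of +24.3 kcal/mol.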